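What barrier, what length of the breaking bond and what kind of transition state belong to the step `N#CC[C@@H:3]1[C:9](=O)[CH:7]=[C:5]1Cl>>N#CC/[CH:3]=[C:5](/Cl)[CH:7]=[C:9]=O`?

The forecaster could see only the structures, the changing bonds, the level, the medium and what was asked; it could see no number of the calculation. The drawn reactant has a four-membered ring that carries a carbonyl group and a chlorine. In that ring C9 bears the carbonyl oxygen, C5 bears the chlorine and is double-bonded to C7, and C3 bears the cyanomethyl group and one hydrogen. The product side is an open chain, in which C9 keeps its oxygen, C5 keeps the chlorine and C3 keeps the cyanomethyl group.

As drawn, from left to right, this step is an electrocyclic ring opening of a cyclobutenone to a vinylketene.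

Reading the two sides, C9-C3 breaks, C9-C7 rises to a double bond, C5-C3 rises to a double bond and C7-C5 drops to a single bond.

The forecaster reasoned that the cyanomethyl group on C3 would rotate outward and the hydrogen inward, and that this comfortable mode would carry no penalty, but it mistook the direction: in the drawn product the cyanomethyl group is cis to C7, so it rotates inward and the hydrogen outward. It thought the chlorine on C5 would only mildly perturb the developing pi system. The forecaster argued that the electrons of the breaking bond could flow toward oxygen as the ketene formed, and it reasoned that the carbonyl group on C9 would lower the barrier relative to a bare cyclobutene. The forecaster concluded that the barrier should lie somewhat below that of a plain cyclobutene opening. The forecaster pictured the breaking bond considerably stretched yet well short of the separated product geometry. It pictured the conrotatory twist as partly developed, and it concluded that the transition state should be central along the path.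

The height of the climb comes next. The level is ωB97M-V/def2-TZVP//B3LYP-D3(BJ)/def2-SVP in the gas phase and the energies are given in enthalpy, unless something else is named; a barrier is counted from the minimum at the reactant end of the path. For this ring opening the calculation gives a 27.7 kcal/mol barrier in enthalpy above the minimum at the reactant end of the path at ωB97M-V/def2-TZVP//B3LYP-D3(BJ)/def2-SVP in the gas phase. The blind forecast of 27.0 kcal/mol for the barrier in enthalpy above the minimum at the reactant end of the path at ωB97M-V/def2-TZVP//B3LYP-D3(BJ)/def2-SVP in the gas phase came out 0.7 kcal/mol too low, which counts as a hit. The step as a whole comes with a reaction energy in enthalpy between the minima at the two ends of the path at ωB97M-V/def2-TZVP//B3LYP-D3(BJ)/def2-SVP in the gas phase that comes to 0.1 kcal/mol.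

The breaking bond is the next question, and the optimised structures have C9-C3 measuring 1.57 Å at the reactant end of the path and C9-C3 measuring 2.15 Å at the transition state. The forecast of 2.10 Å for C9-C3 came out 0.05 Å too short, which counts as a hit.

That leaves the look of the transition state, which calls for all four bonds of the ring. Charges are IAO charges and bond orders are Wiberg bond orders in the IAO basis, at B3LYP-D3(BJ)/def2-SVP. The structure at the saddle point shows C9-C3 with a bond order of 0.39 at the transition state and C7-C5 with a bond order of 1.38. The other two bonds of the ring appear as C9-C7 with a bond order of 1.33 and C5-C3 with a bond order of 1.30. Along the path the bonds change in one stage. C9-C3 has covered 60% of the way to its product bond order at the transition state. The blind forecast that the transition state would be central holds: the saddle point is central.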